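`C[Si](C)(C)[C@@:3]1(C)[CH2:7][CH:2]=[N:8]1>>C[Si](C)(C)/[C:3](C)=[N:8]/[CH:2]=[CH2:7]`

`C[C@@:3]1(c2ccncc2)[CH2:7][CH:2]=[N:8]1>>C/[C:3](c1ccncc1)=[N:8]\[CH:2]=[CH2:7]`

Read from left to right, both reactions drawn here are of one class: each is a four-electron ring opening of a 1-azetine.

The single change between the two structures is the group on C3: the trimethylsilyl member carries a trimethylsilyl group there, joined through silicon, and the 4-pyridyl member carries a 4-pyridyl group, joined through the ring carbon opposite the pyridine nitrogen. Each reactant is a four-membered ring of C3, C7, C2 and N8. C3 is the quaternary ring carbon: it holds a methyl group and the varied group, and it is bonded to N8 and to C7. C7 is a ring methylene, C2 is a ring carbon with one hydrogen, and C2-N8 is the ring's double bond. In both members C7-C3 breaks, and the ring opens. No bond forms between atoms that were apart. C7-C2 rises to a double bond, N8-C3 rises to a double bond, and C2-N8 drops to a single bond. The varied group sits directly on C3, an atom of the breaking bond, and stays there. Each product is an open chain with a terminal methylene at C7 on one end and, on the other, C3 with its methyl group and the varied group.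

At 1.0 kcal/mol or less a gap counts as too close to call; the two barriers have the same kind of zero: the reactant at its lowest located minimum; electronic energy and the level B3LYP-D3(BJ)/def2-SVP apply to every barrier here; the energies in both media rest on the geometries optimised in the gas phase.

For the trimethylsilyl member the barrier in the gas phase is 36.8 kcal/mol, for the 4-pyridyl member it is 31.6 kcal/mol: the two lie 5.2 kcal/mol apart, and the 4-pyridyl member has the lower barrier.

In a conductor-like polarizable continuum model of toluene, the trimethylsilyl member has a barrier of 37.0 kcal/mol and the 4-pyridyl member one of 32.0 kcal/mol; the 4-pyridyl member's is the lower by 5.0 kcal/mol.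

The trimethylsilyl member's barrier moves by +0.2 kcal/mol from the gas phase to the conductor-like model of toluene, the 4-pyridyl member's by +0.4 kcal/mol; taken as the 4-pyridyl member's barrier less the trimethylsilyl member's, the gap is -5.2 kcal/mol in the gas phase and -5.0 kcal/mol in the conductor-like model of toluene, a move of 0.2 kcal/mol.

Across 399 counted pairs of 336 reactions in this class, the sizes of the moves have these medians: 0.2 kcal/mol for a barrier, 0.2 kcal/mol for a gap; for eight of ten gaps the move is 0.5 kcal/mol or less; where the gap is called in the gas phase, in 266 pairs, the order holds in the conductor-like model of toluene in 256, turns in none and is too close to call in 10; the count takes in this pair too.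

Where a further pair of the class comes in, the gap in the conductor-like model of toluene is estimated as the gap in the gas phase, plus or minus 0.5 kcal/mol in eight cases of ten; a barrier's own median move, 0.2 kcal/mol, does not exceed a gap's 0.2 kcal/mol; what is counted is what the change of medium does to a pair's gap, not the error of the continuum model.

The gap of this pair moves by 0.2 kcal/mol, which lies within the 0.5 kcal/mol that covers eight cases of ten; the order of the two holds, with the 4-pyridyl member the lower in the gas phase as in the conductor-like model of toluene.

How often such an estimate holds was counted on some computed cases of the class; for further cases it may hold less often.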